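`[Au+:2]<-1(<-[C:1]2N(C)C(C)=C(N2C)C)<-[C:5](c2ccc(C(=O)/C=C3/C(=O)Nc4ccccc4N3)cc2[NH2:3])#[C:4]1C`

A: Start at the metal: Au2 is bonded to C1 and sits beside the alkyne carbons C5 and C4.

`[Au+:2]<-1(<-[C:1]2N(C)C(C)=C(N2C)C)<-[C:5](c2ccc(C(=O)/C=C3/C(=O)Nc4ccccc4N3)cc2[NH2:3])#[C:4]1C>>[Au:2](<-[C:1]1N(C)C(=C(N1C)C)C)[C:5]1=[C:4]([NH2+:3]c2c1ccc(c2)C(=O)/C=C1/C(Nc2c(N1)cccc2)=O)C`

B: At the start Au2 bears a tetramethyl imidazolylidene carbene. And the alkyne?

A: C4 carries a methyl group, and C5 carries an aryl ring that bears the amine N3 and an acyl chain ending in a fused bicyclic lactam.

B: What happens in this step?

A: What happens here is the closure of a five-membered ring by a neighbouring heteroatom on a gold-bound alkyne.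

B: In the drawing C4-N3 forms while Au2-C4 breaks.

A: The origin of both energies and geometries is OrbMol v2, a neural network potential.

B: The system is a singly charged cation, computed without a counterion.

A: The forecaster saw the drawing, the kind of step, the method and a note on the starting form, and no number. The forecaster took the strongly donating carbene to make the gold a rather soft acid, one that helped the metal slip toward a firm sigma bond at C5 as the alkyne bent, though it activated the alkyne somewhat less than a weak ligand would. N3 had to reach C4 in a closure with both alkyne carbons inside the ring, and the forecaster saw the bending at C5 costing strain and keeping the saddle point from coming very early. It rated the aniline nitrogen a modest nucleophile, further weakened by the acyl group, and judged that the same group, para to C5, slightly disfavoured positive charge there. The methyl on C4 seemed a slight hindrance that still helped that carbon carry charge. The forecaster traced the barrier to the strong hold of the cation on the alkyne and to the nitrogen having to pyramidalise and lose its conjugation with the ring. The product, an ammonium-type ring with a vinyl gold bond, gained a carbon-nitrogen sigma bond but kept its charge on nitrogen without indole aromaticity, so the forecaster looked for only moderate exothermicity.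

B: And the calculation?

A: OrbMol v2 approximates ωB97M-V/def2-TZVPD; a small network taught at that level on like steps corrected its electronic energies.

B: Zero-point energy is left out of the electronic energies.

A: Counting starts at the starting form, with gas-phase electronic energy.

B: This step has an activation barrier of 15.4 kcal/mol.

A: The path began from a single starting conformer.

B: The second minimum sits 5.7 kcal/mol below the first, leaving 21.1 kcal/mol for the reverse step.

A: On the barrier the forecaster gave 13.0 kcal/mol, which is 2.4 kcal/mol too low.

B: The guess for the end minus the start, -7.0 kcal/mol, lay 1.3 kcal/mol too low.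

A: And the bonds in play?

B: C4-N3 is 2.31 Å in the transition state and 1.52 Å in the second minimum. Au2-C4 passes from 2.25 Å through 2.70 Å in the transition state to 3.05 Å.

A: The guess for C4-N3 at the saddle point, 2.05 Å, was 0.26 Å too short. The guess of 2.70 Å for Au2-C4 at the saddle met the computed value.

B: And the other contacts of the metal?

A: In the first minimum Au2-C5 is 2.27 Å, at the transition state 2.09 Å, in the second minimum 2.05 Å. At the saddle point Au2-C1 comes to 2.04 Å; it is 2.03 Å in the first minimum and 2.05 Å in the second minimum. The angle C1-Au2-C5 goes from 176° at the transition state to 179° in the second minimum.

B: And the alkyne itself?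

A: At the saddle point C5-C4 is 1.26 Å; it is 1.23 Å in the first minimum and 1.34 Å in the second minimum. The angle Au2-C5-C4 runs from 73° in the first minimum to 105° at the transition state and to 127° in the second minimum.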